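I begin with what the forecaster could see. It had the drawn structures, the bonds that change, the level, the medium and the question. It had no number of the calculation. I put myself in the same seat and look at the step as drawn: `C[C@@H](O)[C@H]1C(=O)N2C(C(=O)O)=C(S[C@H]3C[C@H](c4ccc(CN)c5ccccc45)[N@+:1]([CH2:5][CH:4]=[CH2:8])([O-:2])C3)[C@H](C)[C@H]12>>O=C1N2[C@@H]([C@H]1[C@@H](C)O)[C@@H](C)C(=C2C(O)=O)S[C@@H]1C[N:1]([C@@H](c2ccc(c3ccccc32)CN)C1)[O:2][CH2:8][CH:4]=[CH2:5]`

I read the reactant. N1 carries a positive charge and O2 a negative one. An allyl chain runs from N1 through C5 and C4 to C8, with a double bond between C4 and C8. I read the product. O2 is bonded to N1 and to C8, both formal charges are gone, and the double bond lies between C4 and C5. So C8-O2 forms and C5-N1 breaks. C8-C4 becomes a single bond, and C4-C5 becomes double.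

As drawn, the step is a [2,3]-sigmatropic shift of an N-allyl amine oxide.

Now the reasoning, which is the forecaster's and not mine. The forecaster reasoned that the hydroxyl, acid or amine groups might reach back to O2 in the reactant through weak contacts. It expected those contacts to weaken once the charge on O2 was quenched, and it expected that to raise the barrier. The forecaster reasoned that the bare oxide was a high-energy and very nucleophilic species. That should work the other way. The forecaster weighed these two effects and guessed a barrier from the balance. For the geometry, it expected both partial bonds to be long but well developed. The forecaster pictured an early transition state. It reasoned that the forming C8-O2 bond should be slightly longer than the breaking C5-N1 bond.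

Now I turn to the calculation.

A neural network potential named OrbMol v2 provided both energies and geometries.

Barriers count from the minimum on the reactant side, in gas-phase electronic energy.

I take the overall energy of the step. The two minima differ by a -9.1 kcal/mol reaction energy, between the path's two minima. Next I ask how high the climb is. The computation finds a 23.1 kcal/mol barrier. The blind guess of 22.0 kcal/mol for the barrier proved 1.1 kcal/mol too low. The path was followed from a single starting conformer.

I need a scale for the bonds now. GFN2-xTB gave the Wiberg bond orders. I look at the allyl carbons. The computed structure shows C4-C5 with a bond order of 1.46 at the saddle point and C8-C4 with a bond order of 1.47. For the two bonds to oxygen and nitrogen I read C8-O2 with a bond order of 0.39 and C5-N1 with a bond order of 0.37.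

Lengths remain. I take the forming bond. The computed structures have C8-O2 at 1.43 Å at the end of the path and C8-O2 measuring 2.01 Å in the transition state. The forecast of 2.10 Å for C8-O2 lay 0.09 Å too long. I take the breaking bond. Here I read C5-N1 measuring 1.50 Å at the path's start and C5-N1 measuring 2.00 Å in the transition structure. The forecast of 2.00 Å for C5-N1 proved right to the printed digit. The potential was built to copy ωB97M-V with def2-TZVPD. To match DFT on similar steps, the energy of the saddle point was lowered by three tenths of a kcal/mol.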